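What the forecaster could see was the drawn reaction, `CC(C)[N:5]=[C:7]=O.[H][H]>>CC(C)[NH:5][CH:7]=O`, the list of bonds that change, and the method that was to be used. What it could not see was any number from the calculation. The drawing itself is quickly read. The reactants are `CC(C)[N:5]=[C:7]=O`, which carries an isopropyl group on N5, and `[H][H]`. The product is the single molecule `CC(C)[NH:5][CH:7]=O`. Between the two pictures C7-Ha forms, N5-Hb forms and Hb-Ha breaks, and N5-C7 drops to a single bond. At the transition state the reacting atoms form a ring of four atoms.

The forecaster reasoned that nothing is on hand to polarise the strong bond between the two hydrogens. It thought that a ring of this size would give poor orbital overlap, and that the barrier should be high for both reasons. The forecaster argued that uncatalysed additions of hydrogen to related double bonds would set the scale. It expected the cumulated system to bring the barrier somewhat under that scale. To the forecaster C7 could take Ha as a hydride, and it pictured the lone pair on N5 taking Hb as a proton. The forecaster assumed that bending at C7 would cost energy. It judged that the isopropyl group would change the picture only slightly.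

On geometry, the forecaster expected Hb-Ha to be clearly stretched from its reactant length at the saddle point. It expected Ha to be rather distant from C7 there, compared with the bond in the product. The forecaster concluded that neither reactant nor product character would prevail, and it guessed a central transition state.

The RGD1 data set gives the saddle point and the energies: electronic energies at B3LYP-D3/TZVP in the gas phase, each side as the set optimised it, each molecule on its own. Ours, on the set's geometries, are the bond orders (Wiberg, IAO basis) and the IAO charges, at B3LYP-D3(BJ)/def2-SVP. The set assigned the saddle point to this reaction with a trained classifier, and it reports no path followed from it at a DFT level.

The geometry of the four-membered ring comes before the energies. For the new bond to carbon, the optimised saddle point has a C7-Ha distance of 1.51 Å at the transition state. On that contact: the forecast of 1.50 Å for C7-Ha was 0.01 Å too short, which counts as a hit. The bond between the two hydrogens appears with an Hb-Ha distance of 1.00 Å. The forecast of 1.02 Å for Hb-Ha was 0.02 Å too long, which counts as a hit. The fourth side of interest, the new bond to nitrogen, shows an N5-Hb distance of 1.37 Å.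

Lengths of different kinds of bond are awkward to set side by side, and bond orders give a common scale. Among the two forming bonds, the bond order of C7-Ha at the transition state, 0.36, and that of N5-Hb, 0.34, are about the same. The breaking bond is found as Hb-Ha with a bond order of 0.35 at the transition state, and the ring's one heavy-atom bond as N5-C7 with a bond order of 1.55.

Each bond order can also be read as a share of the change between reactant and product. For the forming pair, C7-Ha stands at 41% of its change in bond order, and N5-Hb stands at 38% of its change in bond order. For the breaking bond, Hb-Ha stands at 65% of its change in bond order. In the comparison with the bond to carbon, Hb-Ha is further along than C7-Ha at the transition state. The same spread is condensed into a synchronicity of 0.82 at the transition state. Over the set, on average the three forming and breaking bonds stand at 48% of their change in bond order at the transition state. As to where the saddle point sits between the two sides, the blind forecast that the transition state would be central holds: the transition state is central.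

Now the energies, beginning with the balance of the two sides. The addition comes out with a -23.8 kcal/mol reaction energy. For the way back, the formamide faces a reverse barrier above the product that comes to 83.2 kcal/mol. In the forward direction the calculation finds a barrier above the separate reactants that comes to 59.4 kcal/mol. Regarding this height, the blind forecast of 68.0 kcal/mol for the barrier was 8.6 kcal/mol too high.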